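The ring of reacting atoms at the saddle point of `Clc1ccc(/[CH:4]=[S+:1]/[O-:5])cc1.CS[C:6]#[C:8]C>>CS[C:6]1=[C:8](C)[C@H:4](c2ccc(Cl)cc2)[S:1][O:5]1` has five members: C4, S1, O5, C6 and C8. On the left of the arrow, C4 is the sulfine carbon, bearing a hydrogen and the chlorophenyl group and double-bonded to S1. S1 carries O5, and the structure is drawn with a positive charge on sulfur and a negative charge on oxygen. The alkyne supplies C6, which bears the methylthio group, and C8, which bears the methyl group. As drawn, from left to right, this step is a 1,3-dipolar cycloaddition of a sulfine (a thiocarbonyl oxide) to an alkyne.

Two bonds form: C4-C8 is one new bond and O5-C6 is the other. C4-S1 drops to a single bond. The triple bond C8-C6 stands as a double bond in the drawn product. That product is a five-membered ring of one sulfur, one oxygen and three carbons, and C4 is a stereocentre in it.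

The saddle point and the minima on both sides were optimised at B3LYP-D3(BJ)/def2-SVP, and every other level named here is a single point on those structures. How high is the barrier at the level of the geometry, and how large is the reaction energy? What do the same structures give at each of the other levels, and how far does each barrier lie from the value at the geometry's own level?

Energies are given in electronic energy at B3LYP-D3(BJ)/def2-SVP in the gas phase, unless something else is named, and a barrier is counted from the separated molecules. The calculation gives the step a barrier in electronic energy above the separated molecules at B3LYP-D3(BJ)/def2-SVP in the gas phase that comes to 6.3 kcal/mol. Over the whole step it finds a reaction energy in electronic energy between the separate, relaxed molecules of the two sides at B3LYP-D3(BJ)/def2-SVP in the gas phase that comes to -61.0 kcal/mol.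

The first of the single points assigns the step a barrier in electronic energy above the separated molecules at B3LYP/def2-SVP//B3LYP-D3(BJ)/def2-SVP in the gas phase that comes to 16.5 kcal/mol. Over the whole step comes a reaction energy in electronic energy between the separate, relaxed molecules of the two sides at B3LYP/def2-SVP//B3LYP-D3(BJ)/def2-SVP in the gas phase that comes to -51.2 kcal/mol. Going from B3LYP-D3(BJ)/def2-SVP to B3LYP/def2-SVP//B3LYP-D3(BJ)/def2-SVP, in electronic energy in the gas phase, raises the barrier, counted from the separated molecules, by 10.2 kcal/mol.

For the saddle point, the remaining single point yields a barrier in electronic energy above the separated molecules at M06-2X/6-31G(d)//B3LYP-D3(BJ)/def2-SVP in the gas phase that comes to 11.4 kcal/mol. Across the step, it yields a reaction energy in electronic energy between the separate, relaxed molecules of the two sides at M06-2X/6-31G(d)//B3LYP-D3(BJ)/def2-SVP in the gas phase that comes to -66.2 kcal/mol. Going from B3LYP-D3(BJ)/def2-SVP to M06-2X/6-31G(d)//B3LYP-D3(BJ)/def2-SVP, in electronic energy in the gas phase, raises the barrier, counted from the separated molecules, by 5.1 kcal/mol. Outside that comparison, ωB97M-V/def2-TZVP, which benchmarks usually find more accurate, gives this step a barrier of 17.6 kcal/mol and a reaction energy of -51.9 kcal/mol on the same geometries.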